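Student: How does the azide group in this compound with two cyano groups get from one carbon to the other, and how high is the climb?

Tutor: Let us begin at the reactant end of the path, with every bond still as drawn in `N#C[C:9](C#N)=[CH:4][CH2:6][N:5]=[N+:2]=[N-:3]`. Read it from the left. C9 bears two cyano groups and is double-bonded to C4. C4 carries one hydrogen and is joined by a single bond to C6, a methylene carbon. C6 is bonded to N5, and N5 starts the azide chain: N5, then the central N2, then the terminal N3. So C9 and N3 are linked through C4, C6, N5 and N2, with no bond of their own between them.

Now the whole step as drawn: `N#C[C:9](C#N)=[CH:4][CH2:6][N:5]=[N+:2]=[N-:3]>>N#C[C:9](C#N)([CH:4]=[CH2:6])[N:3]=[N+:2]=[N-:5]`. As drawn, from left to right, this step is a [3,3]-sigmatropic shift of an allylic azide (Winstein rearrangement).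

Compare the two sides atom by atom. On the right, C9 still bears both cyano groups, and it has gained a bond to N3. C6 has parted from its nitrogen and is now a methylene end, double-bonded to C4. N5 has become the terminal atom of the azide chain. In terms of bonds, N3-C9 forms and N5-C6 breaks. C6-C4 rises to a double bond, and C4-C9 drops to a single bond. N2 remains the central atom of the azide, drawn with two double bonds on both sides of the arrow, and no hydrogen moves.

Now to the calculation. For the energies, the level is B3LYP-D3(BJ)/def2-SVP in the gas phase and the energies are given in electronic energy, unless something else is named; a barrier is counted from the minimum at the reactant end of the path. For the bonds, by bond order is meant the Wiberg bond order in the IAO basis. The path has a single stage.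

Keep your eye on the pairs N3 with C9 and N5 with C6, where the calculation shows that at 3% of the stretch of the path in which the bonds change the electronic energy at B3LYP-D3(BJ)/def2-SVP in the gas phase is 12.1 kcal/mol above the minimum at the reactant end of the path, with N3-C9 at 2.61 Å (bond order 0.03), N5-C6 at 1.55 Å (0.87).

How high is the climb that you asked about? The calculation gives a barrier in electronic energy above the minimum at the reactant end of the path at B3LYP-D3(BJ)/def2-SVP in the gas phase that comes to 32.3 kcal/mol. Beside that figure stands a barrier in electronic energy above the minimum at the reactant end of the path at ωB97M-V/def2-TZVP//B3LYP-D3(BJ)/def2-SVP in the gas phase that comes to 35.2 kcal/mol.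

How far have the bond changes come at the transition state? Judged by how far the bond changes have come at the transition state, 57% on average (under 40% early, over 60% late), the transition state is central; the per cent of the stretch says where it lies on the way, which is another measure.

Where does the transition state lie? The transition state comes at 56% of the stretch of the path in which the bonds change. Look there at N3-C9 and N5-C6 again: at 56% of the stretch of the path in which the bonds change the electronic energy at B3LYP-D3(BJ)/def2-SVP in the gas phase is 32.3 kcal/mol above the minimum at the reactant end of the path, with N3-C9 at 2.08 Å (bond order 0.37), N5-C6 at 2.29 Å (0.25).

At 56% of that stretch the path is not yet at its end: the energy there lies 17.7 kcal/mol above the minimum at the product end of the path. The whole step carries a reaction energy of 14.6 kcal/mol in electronic energy between the minima at the two ends of the path at B3LYP-D3(BJ)/def2-SVP in the gas phase.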